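`c1cc(C/[C:2](=[O+:3]/[O-:6])[CH2:4]c2ccncc2)ccn1`

H4-O6 has to form and H4-C4 has to break in `c1cc(C/[C:2](=[O+:3]/[O-:6])[CH2:4]c2ccncc2)ccn1>>c1cc(C/[C:2]([O:3][OH:6])=[CH:4]/c2ccncc2)ccn1`. A sceptic starts with the drawing, which can be checked atom by atom. On the left, C2 carries O3, O3 carries O6, and the formal charges stand on that pair: plus on O3, minus on O6. C2 also carries C4, a methylene carbon with a pyridine ring and with H4 on it, and a second methylene carbon with its own pyridine ring. On the right, the former H4 stands on O6 and both formal charges are gone. C4-C2 rises to a double bond and C2-O3 drops to a single bond. O3 stays bonded to C2 and to O6 on both sides. C4 keeps its pyridine ring. The second methylene arm and both pyridine rings are drawn alike on the two sides, and no carbon-carbon bond is made or cut. H4 has to pass from C4 to O6, and the chain between these two atoms runs through C2 and O3.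

The step drawn here, read from left to right, is a 1,4-shift of a hydrogen from the syn alkyl group of a carbonyl oxide to its end oxygen.

Before any figure is trusted, its terms need fixing. Energies are given in electronic energy at B3LYP-D3(BJ)/def2-SVP in the gas phase, unless something else is named, and a barrier is counted from the minimum at the reactant end of the path. By bond order is meant the Wiberg bond order in the IAO basis.

Start with H4 itself. How far does it stand from O6 and from C4 at the first point worth checking? 7% into the stretch of the path in which the bonds change, the electronic energy at B3LYP-D3(BJ)/def2-SVP in the gas phase stands at 7.2 kcal/mol above the minimum at the reactant end of the path; H4-O6 is 1.89 Å long (bond order 0.07), H4-C4 is 1.12 Å long (0.82).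

O6 is the atom that has to take up H4. Where, then, does the transition state lie? The transition state comes at 38% of the stretch of the path in which the bonds change. How much of the work on H4-C4 and H4-O6 is done there? The two forming and breaking bonds have made 46% of their change in bond order at the transition state, on average: by that measure (under 40% early, over 60% late) it is central; where it lies on the way, in per cent of the stretch, is another measure. And how high does it stand? The calculation finds a barrier in electronic energy above the minimum at the reactant end of the path at B3LYP-D3(BJ)/def2-SVP in the gas phase that comes to 17.4 kcal/mol. Beside it stands a barrier in electronic energy above the minimum at the reactant end of the path at ωB97M-V/def2-TZVP//B3LYP-D3(BJ)/def2-SVP in the gas phase that comes to 17.2 kcal/mol. Along the path the bonds change in one stage.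

Has H4 truly left C4 for O6 once the top lies behind, and what do H4-C4 and H4-O6 show then? 97% into the stretch of the path in which the bonds change, the electronic energy at B3LYP-D3(BJ)/def2-SVP in the gas phase stands at 2.6 kcal/mol below the minimum at the reactant end of the path; H4-O6 is 0.99 Å long (bond order 0.80), H4-C4 is 2.04 Å long (0.05). Note that at 97% of that stretch the path is not yet at its end: the energy there lies 14.7 kcal/mol above the minimum at the product end of the path. The calculation gives a reaction energy in electronic energy between the minima at the two ends of the path at B3LYP-D3(BJ)/def2-SVP in the gas phase that comes to -17.3 kcal/mol.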